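Which bonds have to be made and broken to turn these two molecules into one, in `CO[CH:1]=[C:9]=O.C1C[CH:4]=[CH:6]O1>>CO[C@H:1]1[C:9](=O)[C@@H:4]2CCO[C@H:6]12`?

The step drawn here, read from left to right, is a [2+2] cycloaddition of a ketene with an alkene to a cyclobutanone.

C1-C6 forms and C9-C4 forms: these are the two new bonds of the product side. No pair of atoms comes apart, and what is gone is the second bond within each of two double bonds: C1-C9 drops to a single bond, and C4-C6 drops to a single bond.

The molecule on the left is methoxyketene. Its central carbon is C9, which is double-bonded to C1 on one side and to its oxygen on the other. C1 carries the methoxy group and one hydrogen.

The molecule on the right is a dihydrofuran, a five-membered ring of four carbons and one oxygen, with a double bond joining C4 and C6. C6 carries the ring oxygen directly, C4 a ring methylene group, and each of them one hydrogen.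

The product side is a single molecule of two fused rings: a four-membered carbocycle and the five-membered ring with its oxygen. C9 is the ketone carbon of the smaller ring, and C4 and C6 are the atoms that the two rings share. The new bond between C1 and C6 joins the carbon bearing the methoxy group to the carbon bearing the ring oxygen. The product is drawn with three stereocentres, at C1, C4 and C6.

The class is one in which two molecules become one; the geometries, the harmonic frequencies and the energies all come from one level, B3LYP-D3(BJ)/def2-SVP in the gas phase; both reaction energies are taken between the separate, relaxed molecules of the two sides, the reactant side's energy being taken off the product side's; free energies are for ideal gases at 298.15 K, each species at 1 atm.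

For this step the calculation gives a reaction energy of -35.8 kcal/mol in electronic energy and of -18.4 kcal/mol in free energy: its correction is +17.4 kcal/mol.

By itself the entropy term is +14.5 kcal/mol: of two molecules' translation and rotation only one molecule's is left in the product; zero-point energy and thermal enthalpy make up the other +2.9 kcal/mol of the correction.

Whatever the class, over 22,021 computed steps in which two molecules become one, the largest with 28 non-hydrogen atoms, +18.1 kcal/mol is the median correction, and from +16.1 kcal/mol to +19.7 kcal/mol lie four in five; for a similar step of a class not counted here: add 18.1 kcal/mol to its electronic reaction energy; margin 2.0 kcal/mol. That margin comes from the classes counted, most of them cycloadditions, and does not hold for every class: many steps that join two molecules add only about 15 kcal/mol.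

Within the class, over 85 counted steps, the correction has its median at +17.1 kcal/mol; +16.0 kcal/mol to +18.3 kcal/mol holds four of five; this step's own correction lies inside that range.

The finer rule puts the reaction energy in free energy of a further step of the class at its electronic reaction energy plus 17.1 kcal/mol, margin 1.2 kcal/mol, as far as that range reaches from the median; it is the correction's spread that the margin measures: how accurate the reaction energy is at this level is another matter.

On this step, by the count of molecules alone, -35.8 kcal/mol plus 18.1 kcal/mol gives -17.7 kcal/mol, 0.7 kcal/mol from the computed -18.4 kcal/mol: inside the count's margin of 2.0 kcal/mol.

The class's rule, worked likewise: -35.8 kcal/mol plus 17.1 kcal/mol gives -18.7 kcal/mol, 0.3 kcal/mol from the computed -18.4 kcal/mol, inside the class's margin of 1.2 kcal/mol; here the class's rule comes nearer.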